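In `[CH:9]#[N+:6][S-:2].CC/[CH:4]=[CH:7]/C=O>>CC[C@@H:4]1[CH:9]=[N:6][S:2][C@H:7]1C=O`, an ethyl group sits on C4, an aldehyde group sits on C7, and a single hydrogen sits on C9, the carbon end of the nitrile sulfide. As drawn, from left to right, this step is a 1,3-dipolar cycloaddition of a nitrile sulfide to an alkene. Two molecules stand on the reactant side. The nitrile sulfide is a chain of three atoms, with C9 triply bonded to N6 and N6 bonded to S2, drawn with a positive formal charge on N6 and a negative one on S2. The alkene is an unsaturated aldehyde, its double bond drawn trans between C4 and C7. One molecule stands on the product side: a neutral five-membered ring of three carbons, one nitrogen and one sulfur. The new bonds are C9-C4 and S2-C7. C4-C7 drops to a single bond, and C9-N6, triple in the nitrile sulfide, is a double bond in the ring. C4 and C7 are stereocentres in the product, each drawn with a defined configuration. The energies are electronic, in the gas phase; one set of geometries, optimised at B3LYP-D3(BJ)/def2-SVP, serves both levels; reaction energies are differences between the separate, relaxed molecules of the two sides. From B3LYP/def2-SVP to B3LYP-D3(BJ)/def2-SVP this step's reaction energy goes from -34.0 kcal/mol to -42.5 kcal/mol; that is a shift of -8.5 kcal/mol. For this class (792 counted steps), the median shift is -10.1 kcal/mol and eight of ten fall between -11.9 kcal/mol and -8.1 kcal/mol; this step, one of those counted, lies inside that span. Given a further step of the class, its reaction energy at B3LYP/def2-SVP less 10.1 kcal/mol stands for the one at B3LYP-D3(BJ)/def2-SVP, with a margin of 2.0 kcal/mol, that span's farthest reach from its median; it is the shift's spread that the margin measures: how near either level comes to the true value is another matter. This step by the rule: -34.0 kcal/mol less 10.1 kcal/mol comes to -44.1 kcal/mol; at B3LYP-D3(BJ)/def2-SVP the calculation gives -42.5 kcal/mol; 1.6 kcal/mol apart, inside the margin. With the geometries unchanged, a better level, ωB97M-V/def2-TZVP, gives this step a reaction energy of -49.6 kcal/mol.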